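`CC(C)=C(C)C[CH:8]=[O:4].[H][H]`

The reacting atoms of the aldehyde are those of its carbonyl group: C8 bears one hydrogen and a methylene group, and O4 is bonded to C8 alone; the partner is molecular hydrogen, with Ha bonded to Hb: `CC(C)=C(C)C[CH:8]=[O:4].[H][H]>>CC(C)=C(C)C[CH2:8][OH:4]`. A class here gathers steps in which the same bonds change; in this step a carbon-hydrogen bond forms, a hydrogen-oxygen bond forms, a hydrogen-hydrogen bond breaks and a carbon-oxygen double bond becomes a single bond; its fellow members are steps that start from two molecules, from a public data set, recomputed here. In the steps of one class the same bonds change and the same ones share an atom; the members have at most 9 non-hydrogen atoms. The methylene group on C8 links the carbonyl group to a carbon-carbon double bond with three methyl groups: the alkene carbon bonded to the methylene group bears one methyl group, and the other alkene carbon bears two. Neither reactant has a ring or a formal charge. Two bonds form and one breaks, all among C8, O4, Hb and Ha. The bond Ha-Hb breaks; Hb is taken up by C8 in the new bond C8-Hb, Ha is taken up by O4 in the new bond O4-Ha, and C8-O4 drops to a single bond. At the saddle point the reacting atoms form a ring of four atoms. The product, `CC(C)=C(C)C[CH2:8][OH:4]`, is a primary alcohol: C8 now bears two hydrogens beside the methylene group, and O4 is the oxygen of a new hydroxyl group. Counted from the separated molecules: electronic energies, gas phase, geometries from B3LYP-D3(BJ)/def2-SVP throughout. At B3LYP-D3(BJ)/def2-SVP this step's barrier is 66.1 kcal/mol, at ωB97M-V/def2-TZVP 66.6 kcal/mol: a move by +0.5 kcal/mol. Its class, 44 steps computed alike, has a median of +2.1 kcal/mol for that change, with eight of ten from +0.9 kcal/mol to +3.1 kcal/mol: this step lies under the lower end of that span. What to allow for on a next step of this class computed alike: 1.2 kcal/mol around the barrier at B3LYP-D3(BJ)/def2-SVP with the class's median added, as in eight of ten or more of these steps. Two distances for this step: 0.5 kcal/mol between its barriers at B3LYP-D3(BJ)/def2-SVP and at ωB97M-V/def2-TZVP as they stand, 1.6 kcal/mol once the median is added (68.2 kcal/mol): the latter is outside the allowance; on this step the median added makes the miss larger, not smaller. This step is one of the 44 steps counted.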